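`CN(C)C(=O)[C@@H]1C[C@H:9]2[CH:1]=[N:5][C@:7]1(C)[N:3]=[N:2]2`

Take the bicyclic reactant, and begin with what sits on and around the reacting atoms. C7 is a bridgehead carbon: it carries a methyl group, and its ring neighbour carries the dimethylamide group. C9 is the other bridgehead: it carries one hydrogen and is bonded to a ring methylene, and that methylene links it to the carbon with the amide. Three two-atom bridges join C7 and C9: N3 and N2 with their double bond, N5 and C1 with theirs, and the two saturated carbons. N3 is bonded to C7, and N2 is bonded to C9. Here is the reaction as drawn: `CN(C)C(=O)[C@@H]1C[C@H:9]2[CH:1]=[N:5][C@:7]1(C)[N:3]=[N:2]2>>CN(C)C(=O)[C@@H]1C[CH:9]=[CH:1][N:5]=[C:7]1C.[N:2]#[N:3]`.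

As drawn, from left to right, this step is a retro-Diels-Alder loss of dinitrogen from the bicyclic adduct of an azine and an alkene.

You can read the bond changes off the drawing. Two bonds break, C7-N3 and N2-C9, and N2 and N3 leave as a molecule of their own. The organic product keeps a six-membered ring. In that ring C1-N5 drops to a single bond, while C7-N5 and C9-C1 each rise to a double bond; in the departing dinitrogen, N2-N3 rises to a triple bond. What you cannot read off the drawing is where the transition state lies, how high it stands, and how the two breaking bonds move relative to each other.

Now for the conventions behind the numbers: energies are given in electronic energy at B3LYP-D3(BJ)/def2-SVP in the gas phase, unless something else is named, and a barrier is counted from the minimum at the reactant end of the path. For the bonds, by bond order is meant the Wiberg bond order in the IAO basis, by charge the IAO charge.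

Put your eye on C7-N3 and N2-C9: at 25% of the stretch of the path in which the bonds change the electronic energy at B3LYP-D3(BJ)/def2-SVP in the gas phase is 6.8 kcal/mol above the minimum at the reactant end of the path, with C7-N3 at 1.79 Å (bond order 0.59), N2-C9 at 1.82 Å (0.60).

Where does the transition state lie? The transition state comes at 26% of the stretch of the path in which the bonds change.

At the transition state, which of the two breaking bonds has come further? At the transition state, N2-C9 and C7-N3 are about equally far along.

How far along are they there? The two breaking bonds have made 38% of their change in bond order at the transition state, on average: by that measure (under 40% early, over 60% late) it is early; where it lies on the way, in per cent of the stretch, is another measure.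

How high is the barrier? The calculation finds a barrier of 6.8 kcal/mol in electronic energy above the minimum at the reactant end of the path at B3LYP-D3(BJ)/def2-SVP in the gas phase. Beside it stands a barrier of 10.3 kcal/mol in electronic energy above the minimum at the reactant end of the path at ωB97M-V/def2-TZVP//B3LYP-D3(BJ)/def2-SVP in the gas phase.

Do C7-N3 and N2-C9 change together or one after the other? Along the path N2-C9 and C7-N3 change together.

At what point of the stretch does each of them reach half of its change? C7-N3 reaches half of its change at 35% of the stretch of the path in which the bonds change, and N2-C9 reaches half of its change at 34% of that stretch.

For the path as a whole, along the path the bonds change in one stage.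

Look again at C7-N3 and N2-C9: at 97% of the stretch of the path in which the bonds change the electronic energy at B3LYP-D3(BJ)/def2-SVP in the gas phase is 22.8 kcal/mol below the minimum at the reactant end of the path, with C7-N3 at 2.43 Å (bond order 0.05), N2-C9 at 2.53 Å (0.05).

The point at 97% of that stretch is not the path's end: its energy stands 13.3 kcal/mol above the minimum at the product end of the path. For the step as drawn, the calculation gives a reaction energy of -36.1 kcal/mol in electronic energy between the minima at the two ends of the path at B3LYP-D3(BJ)/def2-SVP in the gas phase.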